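Notes to self on one pair of azide additions. The vinyl member as drawn: `C=C[N:6]=[N+:1]=[N-:4].C[C:9](C)=[CH:7]C1CCC1>>C=C[N:6]1[N:1]=[N:4][C@@H:7](C2CCC2)[C:9]1(C)C`. The alkene `C[C:9](C)=[CH:7]C1CCC1` stays the same throughout: C9 carries two methyl groups, and C7 carries a hydrogen and a cyclobutyl group. On the azide `C=C[N:6]=[N+:1]=[N-:4]`, N6 carries the vinyl group. In the other member the azide is `N#CC[N:6]=[N+:1]=[N-:4]`, where N6 carries the cyanomethyl group, with a methylene between N6 and the cyano group. The change sits directly on an atom that gains a bond. N6-C9 forms, and N4-C7 forms in the same step. N1 stands between N6 and N4, and the ring that closes has five atoms.

What would one expect from the structures alone? The forecaster pictured the azide as the acceptor and the alkene as the electron-rich partner. It reasoned that the barrier should go down as the azide is made poorer in electrons. The cyano group was thought to pull density out through the methylene by induction and to lower the azide's empty orbital. The forecaster expected that arm to give the starting azide no extra stabilization from conjugation. The vinyl group would conjugate with the azide and stabilize it at the start. Part of that stabilization should then be lost as N6 pyramidalized on the way to the ring. The vinyl group was thought to be roughly neutral in its pull on the empty orbital. The forecaster concluded that the cyanomethyl azide would have the lower barrier, and it guessed a size for the gap.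

The setting, unless another is named: electronic energy, ωB97M-V/def2-TZVP//B3LYP-D3(BJ)/def2-SVP, the gas phase, with a barrier measured from the separated molecules. On direction, the blind forecast that the cyanomethyl member would have the lower barrier holds: the barrier in electronic energy above the separated molecules at ωB97M-V/def2-TZVP//B3LYP-D3(BJ)/def2-SVP in the gas phase for the vinyl member, 20.0 kcal/mol, is higher than that for the cyanomethyl member, 17.5 kcal/mol. The blind forecast of 2.0 kcal/mol for the gap by which the cyanomethyl member would lie below the other, both barriers taken in electronic energy above the separated molecules at ωB97M-V/def2-TZVP//B3LYP-D3(BJ)/def2-SVP in the gas phase, came out 0.5 kcal/mol too small, which counts as a hit. With the group on N6 as the one change, the barrier in electronic energy above the separated molecules at ωB97M-V/def2-TZVP//B3LYP-D3(BJ)/def2-SVP in the gas phase of the vinyl member lies 2.5 kcal/mol above that of the cyanomethyl member.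

Now the transition states. The bond orders are of Wiberg's kind, in the IAO basis and the charges are IAO charges, at B3LYP-D3(BJ)/def2-SVP. The varied group stands on N6. The bond to look at next is N6-C9, then N4-C7. In the computed geometries N4-C7 at the transition state of the vinyl member, 2.12 Å, is shorter than N6-C9, 2.23 Å, while N4-C7 at the transition state of the cyanomethyl member, 2.13 Å, is shorter than N6-C9, 2.26 Å. The two members are about the same in the N6-C9 distance, the N4-C7 distance, the charge on N4, the charge on C9 and the charge on C7, all at the transition state. The transition state is early in both members. The atom carrying the varied group stands apart: the charge on N6 at the transition state of the cyanomethyl member, -0.25 e, is more negative than that at the transition state of the vinyl member, -0.20 e.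

The step ends in `C=CN1N=N[C@@H](C2CCC2)C1(C)C` and `CC1(C)[C@@H](C2CCC2)N=NN1CC#N`, and the reaction energy in electronic energy between the separate, relaxed molecules of the two sides at ωB97M-V/def2-TZVP//B3LYP-D3(BJ)/def2-SVP in the gas phase for the vinyl member, -32.6 kcal/mol, is higher than that for the cyanomethyl member, -35.2 kcal/mol. For comparison, the barrier in electronic energy above the separated molecules at B3LYP-D3(BJ)/def2-SVP in the gas phase for the cyanomethyl member, 11.0 kcal/mol, is lower than that for the vinyl member, 13.0 kcal/mol.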